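Student: What happens in this step between the substrate and the methyl acrylate?

Tutor: Let us pin that down with one pointed question: what does it cost to bring the two reacting carbons into bonding distance? Begin with the drawing, `c1c(Cl)ccc(c1/N=C(/NC[C:6]1CCC1)S)C.[CH:3](C(OC)=O)=[CH2:1]>>c1cc(Cl)cc(/N=C(\S)NC[C:6]2([CH2:1][CH:3]C(OC)=O)CCC2)c1C`.

In kind, the step is an attack of a carbon radical on an alkene that carries an acceptor group.

Now read the atoms one at a time. In the substrate, C6 is the radical carbon. It belongs to a four-membered ring and carries a methylene group. That methylene group is joined to a nitrogen, then to a carbon bearing sulfur and a second nitrogen, and that second nitrogen holds a benzene ring with a chlorine and a methyl group on it. In the methyl acrylate, C1 is the bare methylene end of the alkene, and C3 bears the ester group.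

Which bonds change? One bond forms, C6-C1. C1-C3 becomes a single bond. In the product, C6 has four carbon neighbours, and the radical carbon is C3, right beside the ester group.

Three questions remain open. How far apart are C6 and C1 at the saddle? What has happened to C1-C3 there? And what does the step cost in energy?

Take the new bond. The optimised structure has C6-C1 at 2.32 Å at the transition state, and the calculation sets beside it C6-C1 measuring 1.55 Å in the path's last minimum.

Now the alkene bond. Three pictures describe it: C1-C3 measuring 1.32 Å at the path's reactant end, C1-C3 measuring 1.35 Å in the transition state and C1-C3 measuring 1.48 Å at the product end of the path.

On to the energy, and here barriers count from the complex of the two partners, as gas-phase electronic energy.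

A neural network potential named OrbMol v2 yielded both geometries and energies.

How high is the climb? The calculation gives a barrier that comes to 6.7 kcal/mol. One arrangement and conformer of the partners was followed, and a lower one is not ruled out.

And where does the step finish? For the whole step we have a reaction energy that comes to -23.4 kcal/mol between the minima at either end. The potential imitates ωB97M-V/def2-TZVPD.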